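`CC(C)[CH2:6][C:1](=[O:4])[N-:3][N+:9](C)(C)C`

Notes to self, groups at the reacting atoms first: the acyl carbon C1 carries O4 as a double-bonded oxygen, the methylene carbon C6 and N3, and N3 is tied to N9, which carries three methyl groups: `CC(C)[CH2:6][C:1](=[O:4])[N-:3][N+:9](C)(C)C>>CC(C)[CH2:6][N:3]=[C:1]=[O:4].C[N:9](C)C`. As drawn, from left to right, this step is a Curtius-type rearrangement of an N-acyl aminimide, the carbon group passing from the acyl carbon to nitrogen as the tertiary amine leaves.

The left side is one molecule, the aminimide, neutral overall with two formal charges on adjacent atoms: minus on N3, plus on N9. N3 has two neighbours, C1 and N9, and no hydrogen. N9 has four single bonds. C6 has two hydrogens, and its other carbon neighbour is the central carbon of an isopropyl group. The right side is two neutral molecules with no formal charges. One is isobutyl isocyanate: N3 stands between C6 and C1, and C1 has two neighbours, N3 and O4, with a double bond to each. The other is trimethylamine, where N9 has its three methyl groups and nothing else. New on the product side is the C6-N3 bond. Gone are the C6-C1 bond and the N3-N9 bond. C1-N3 rises to a double bond.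

Electronic energies in the gas phase are used throughout; each reaction energy is taken between the separate, relaxed molecules of the two sides; both levels are run on one set of geometries, from B3LYP-D3(BJ)/def2-SVP. This step's reaction energy is -25.7 kcal/mol at B3LYP/def2-SVP and -18.2 kcal/mol at B3LYP-D3(BJ)/def2-SVP: a shift of +7.5 kcal/mol. Within the class, over 33 counted steps, the same change of level shifts the reaction energy by +7.6 kcal/mol in the median, by +7.3 kcal/mol to +8.0 kcal/mol in eight of ten; among those counted, this step lies inside that span. Given a further step of the class, add 7.6 kcal/mol to the value at B3LYP/def2-SVP, and the result estimates that step's reaction energy at B3LYP-D3(BJ)/def2-SVP, allowing 0.4 kcal/mol, as far as that span reaches from the median; such a margin covers the move from one level to the other and says nothing of the error left at the second. On this step: -25.7 kcal/mol plus 7.6 kcal/mol gives -18.1 kcal/mol; at B3LYP-D3(BJ)/def2-SVP the calculation gives -18.2 kcal/mol; the difference, 0.1 kcal/mol, is inside the margin; without the median shift the two values lie 7.5 kcal/mol apart.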